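Bonds to make and break in `CC[C:9]1=[CH:8][CH:5]=[CH:6]C1.N#C[C:3]#[CH:1]>>CC[C@@:9]12C[C@@H:6]([CH:5]=[CH:8]1)[C:3](C#N)=[CH:1]2`: C9-C1 and C6-C3 form, and nothing breaks outright.

As drawn, from left to right, this step is a Diels-Alder reaction with an alkyne as the dienophile.

The diene is `CC[C:9]1=[CH:8][CH:5]=[CH:6]C1`, a five-membered carbon ring with double bonds between C9 and C8 and between C5 and C6. The fifth ring atom is an unlabelled methylene carbon, bonded to both C6 and C9, and it carries no label because none of its bonds change. Note the substitution at the two diene ends: C9 has the ethyl group and no hydrogen, while C6 has a hydrogen. C8 and C5, the inner carbons, have one hydrogen each.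

The dienophile is `[CH:1]#[C:3]C#N`, with a triple bond between C1 and C3. C3 bears the cyano group and C1 bears a hydrogen.

Pairing as drawn: the ethyl-bearing end C9 bonds to C1, the hydrogen-bearing alkyne carbon, and C6 bonds to C3, the cyano-bearing one. Four further bonds change order. C9-C8 drops to a single bond, C5-C6 drops to a single bond, and C8-C5 rises to a double bond. C1-C3, triple in the alkyne, is drawn double in the product.

At the saddle point the reacting atoms form a ring of six atoms, running C9, C8, C5, C6, C3, C1.

New in `CC[C@:9]12[CH:8]=[CH:5][C@H:6](C1)[C:3](C#N)=[CH:1]2`: a bicycle of seven carbons, in which the methylene carbon is a one-atom bridge between C9 and C6. The ethyl group now sits on a bridgehead, C9, and the hydrogen of C6 on the other.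

On geometries from B3LYP-D3(BJ)/def2-SVP throughout: electronic energies in the gas phase, with barriers from the separated molecules.

10.1 kcal/mol at B3LYP-D3(BJ)/def2-SVP, 15.4 kcal/mol at ωB97M-V/def2-TZVP: this step's barrier moves by +5.3 kcal/mol between the two.

Of its class 78 steps are computed alike: for them that move has a median of +5.5 kcal/mol, and eight of ten lie between +3.9 kcal/mol and +7.8 kcal/mol: this step lies inside that span.

For a next step of this class computed alike: add the class's median to the barrier at B3LYP-D3(BJ)/def2-SVP and allow for 2.3 kcal/mol: so near the sum came to the barrier at ωB97M-V/def2-TZVP in eight of ten or more of these steps.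

For this step the sum is 15.6 kcal/mol and the barrier at ωB97M-V/def2-TZVP 15.4 kcal/mol: 0.2 kcal/mol apart, within the allowance.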